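In the reaction `O=[C:4]1[O:8][CH2:2][CH:5]=[CH:6][C@H:3]1C1CC1>>O=[C:4]=[O:8].C1CC1/[CH:3]=[CH:6]/[CH:5]=[CH2:2]`, a cyclopropyl group sits on C3, the ring carbon next to the carbonyl carbon C4, and the methylene carbon C2 is bound to the ring oxygen O8. As drawn, from left to right, this step is a retro-hetero-Diels-Alder loss of carbon dioxide from a 3,6-dihydro-2-pyranone to a diene. The left side holds one molecule, `O=[C:4]1[O:8][CH2:2][CH:5]=[CH:6][C@H:3]1C1CC1`: a six-membered ring with one oxygen atom, a cyclic ester group and one carbon-carbon double bond. The right side holds two molecules: carbon dioxide, `O=[C:4]=[O:8]`, and the open-chain diene `[CH2:2]=[CH:5]/[CH:6]=[CH:3]/C1CC1`, which carries the cyclopropyl group at one end. C3-C4 breaks and C2-O8 breaks. No bond on the product side joins two atoms that were unbonded on the reactant side. C4 and O8 leave the ring as the carbon dioxide molecule, and O8-C4 rises to a double bond. The four carbons C3, C6, C5 and C2 make up the chain of the diene. C3-C6 rises to a double bond, C5-C2 rises to a double bond, and C6-C5 drops to a single bond. C3 is a stereocentre bearing a hydrogen atom in the reactant; in the diene it is an alkene carbon, and its double bond to C6 is drawn trans. C2 ends as the terminal methylene carbon of the diene.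

The class is one in which one molecule becomes two; a single level serves throughout, B3LYP-D3(BJ)/def2-SVP in the gas phase, for geometries and harmonic frequencies too; each reaction energy is the difference between the separate, relaxed molecules of the two sides: what the product side has, less what the reactant side has; 298.15 K, every species an ideal gas at 1 atm. This step's reaction energy: -2.4 kcal/mol in electronic energy, -16.7 kcal/mol in free energy; the correction is -14.3 kcal/mol. One molecule ends as two, so vibration has turned into free motion: the entropy term alone comes to -11.7 kcal/mol; the remaining -2.6 kcal/mol of the correction comes from zero-point energy and thermal enthalpy. Leaving the class aside and counting all 8,144 computed steps in which one molecule becomes two, none larger than 24 non-hydrogen atoms, -15.1 kcal/mol is the median correction, and from -17.1 kcal/mol to -13.3 kcal/mol lie four in five; without a class to go by, the estimate is the electronic reaction energy less 15.1 kcal/mol, give or take 2.0 kcal/mol. The margin is too narrow for some kinds of splitting, though, which take off about 18 kcal/mol. Among 492 counted steps of this class the median correction is -14.5 kcal/mol; -15.2 kcal/mol to -13.7 kcal/mol holds four in five; this step's own correction lies inside that range. Knowing the class sharpens the estimate: take 14.5 kcal/mol off the electronic reaction energy of a further step to reach the one in free energy, margin 0.8 kcal/mol, as far as that range reaches from the median; both margins are on the correction between the two kinds of energy, neither on the level's own error. For this step the coarser estimate is -17.5 kcal/mol, the computed value -16.7 kcal/mol: 0.8 kcal/mol away, inside the coarser rule's margin of 2.0 kcal/mol. By the class's median, -2.4 kcal/mol less 14.5 kcal/mol, the estimate for this step is -16.9 kcal/mol: a gap of 0.2 kcal/mol to the computed -16.7 kcal/mol, inside the class's margin of 0.8 kcal/mol; the nearer estimate is the class's.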